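How high is the barrier of the step below, and what becomes of that number as one passes from one kind of energy to the next?

In the reaction `CO[C:5](=[CH2:1])[CH-:2][N+:9](c1ccc(Br)cc1)=[CH2:8]>>CO[C:5]1=[CH:2][N:9](c2ccc(Br)cc2)[CH2:8][CH2:1]1`, C5 carries a methoxy group and is doubly bonded to the methylene end C1, while N9 carries a para-bromophenyl group and is doubly bonded to the methylene end C8. Between C5 and N9 stands C2, a carbon with one hydrogen and a formal negative charge; N9 has the formal positive charge. The open chain runs C1, C5, C2, N9, C8, with a methylene end at each terminus. The one bond that must form joins these termini: C8-C1 forms. In the same step C2-C5 rises to a double bond, N9-C8 drops to a single bond and C5-C1 drops to a single bond. The product is a neutral five-membered ring, with both formal charges gone. The step drawn here, read from left to right, is a 1,5-electrocyclisation of a C-vinyl azomethine ylide.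

Two questions are open. How much energy separates the reactant from the saddle point on the way to that ring? And what value does the answer take when the bare electronic energy gives way to zero-point energy, enthalpy and free energy, with its treatment of low modes and its standard state?

The level is ωB97M-V/def2-TZVP//B3LYP-D3(BJ)/def2-SVP in the gas phase, the energies are given in electronic energy and a barrier is counted from the reactant at its lowest located minimum, unless something else is named. The calculation finds a barrier of 9.2 kcal/mol above the reactant at its lowest located minimum, in electronic energy at ωB97M-V/def2-TZVP//B3LYP-D3(BJ)/def2-SVP in the gas phase.

The first correction is the zero-point energy of the vibrations. With it the step shows a barrier of 9.3 kcal/mol above the reactant at its lowest located minimum, in electronic energy with zero-point energy at ωB97M-V/def2-TZVP//B3LYP-D3(BJ)/def2-SVP in the gas phase. Going from electronic energy to electronic energy with zero-point energy at B3LYP-D3(BJ)/def2-SVP in the gas phase moves the barrier, counted from the reactant at its lowest located minimum, by 0.1 kcal/mol: the two values count as about the same.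

The enthalpy of activation is the enthalpy of the saddle point minus that of the reactant, with zero-point energy, thermal energy and the pressure-volume term counted in. For this step the climb comes out as a barrier of 8.7 kcal/mol above the reactant at its lowest located minimum, in enthalpy at ωB97M-V/def2-TZVP//B3LYP-D3(BJ)/def2-SVP in the gas phase. Going from electronic energy to enthalpy at B3LYP-D3(BJ)/def2-SVP in the gas phase moves the barrier, counted from the reactant at its lowest located minimum, by 0.5 kcal/mol: the two values count as about the same.

Free energy comes next, first with every vibration treated as harmonic. That treatment yields a barrier of 10.5 kcal/mol above the reactant at its lowest located minimum, in free energy (harmonic, 1 atm) at ωB97M-V/def2-TZVP//B3LYP-D3(BJ)/def2-SVP in the gas phase. Going from electronic energy to free energy (harmonic, 1 atm) at B3LYP-D3(BJ)/def2-SVP in the gas phase raises the barrier, counted from the reactant at its lowest located minimum, by 1.3 kcal/mol.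

The treatment of low modes is the next thing to vary. That variant gives a barrier of 10.0 kcal/mol above the reactant at its lowest located minimum, in free energy (low modes after Grimme, 1 atm) at ωB97M-V/def2-TZVP//B3LYP-D3(BJ)/def2-SVP in the gas phase. Going from electronic energy to free energy (low modes after Grimme, 1 atm) at B3LYP-D3(BJ)/def2-SVP in the gas phase moves the barrier, counted from the reactant at its lowest located minimum, by 0.8 kcal/mol: the two values count as about the same.

The standard state is the last thing to vary. For the two treatments of low modes, the step has a barrier of 10.5 kcal/mol above the reactant at its lowest located minimum, in free energy (harmonic, 1 M) at ωB97M-V/def2-TZVP//B3LYP-D3(BJ)/def2-SVP in the gas phase. Beside it stands a barrier of 10.0 kcal/mol above the reactant at its lowest located minimum, in free energy (low modes after Grimme, 1 M) at ωB97M-V/def2-TZVP//B3LYP-D3(BJ)/def2-SVP in the gas phase.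

Where does the step lead? The step has a -49.7 kcal/mol reaction energy between the minima at the two ends of the path, in electronic energy at ωB97M-V/def2-TZVP//B3LYP-D3(BJ)/def2-SVP in the gas phase. The path shows a -46.0 kcal/mol reaction energy between the minima at the two ends of the path, in electronic energy at B3LYP-D3(BJ)/def2-SVP in the gas phase.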